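Bonds to make and break in `CC(C)(C)[C:4]1=[CH:8]CCC[C@@H:9]1[N:3]=[N+:5]=[N-:2]>>CC(C)(C)[C:4]1=[CH:9]CCC[C@H:8]1[N:2]=[N+:5]=[N-:3]`: N2-C8 forms and N3-C9 breaks. As drawn, from left to right, this step is a [3,3]-sigmatropic shift of an allylic azide (Winstein rearrangement). The two sides of this step are mirror images of one molecule, which a drawing without stereo marks does not show: the step is degenerate. Now the drawing, for my own reference. The reactant is a cyclohexene: a six-membered carbon ring whose one double bond is C4-C8. C4 carries a tert-butyl group and no hydrogen, and C8 carries one hydrogen. C9, bonded to C4, carries one hydrogen and the azide group, and it is the stereocentre of the reactant. Three methylene groups link C8 to C9 and close the ring. The azide is a chain of three nitrogens: N3 is bonded to C9, N5 in the middle has the formal plus charge, and N2 at the free end has the formal minus charge. On the product side, C4-C8 drops to a single bond and C9-C4 rises to a double bond. C8 is now the stereocentre, with one hydrogen and the azide group on it, and C9 is an alkene carbon with one hydrogen. N2 is the nitrogen bonded to ring carbon, and N3 is the free end with the formal minus charge. Every barrier is taken from the reactant at its lowest located minimum; no structure was relaxed in a solvent model: each such model acts on the gas-phase geometries as they are; all barriers rest on electronic energies from B3LYP-D3(BJ)/def2-SVP. For this step a barrier of 23.5 kcal/mol in the gas phase stands beside one of 22.3 kcal/mol in a conductor-like polarizable continuum model of toluene, and the shift is -1.2 kcal/mol. Across the 140 steps counted in this class, the barrier shifts by a median of -0.9 kcal/mol, in eight of ten steps by -1.4 kcal/mol to -0.4 kcal/mol; this step is not one of the counted; it lies within that span; most steps with a note of their own were left out of such counts, and so was this one. As for a further step of this class, the estimate of the barrier in the conductor-like model of toluene is the value in the gas phase less 0.9 kcal/mol, in most cases within 0.5 kcal/mol (so far does the span reach from its median); the margin tells how well the one medium's barrier can stand in for the other's, nothing on the continuum model's accuracy; at 0.5 kcal/mol the margin is over half of the median's 0.9 kcal/mol: the rule says which way the barrier shifts rather than how far. This step's barrier by the rule is 23.5 kcal/mol less 0.9 kcal/mol, which is 22.6 kcal/mol; computed in the conductor-like model of toluene, the barrier is 22.3 kcal/mol, so that 0.3 kcal/mol lies between the two, inside the margin; had nothing been taken off, 1.2 kcal/mol would lie between the two.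

How often such an estimate holds was counted on some computed cases of the class; for further cases it may hold less often.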